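Student: How high is the barrier when the methyl group in `CC1(O)CC(O)=NO1` moves across the ring, and what does the transition state look like?

Tutor: The forecaster thought of a methyl migration on seeing the structures. Let me lay out what can be read from the drawing, and then its reasoning. The labelled reaction is `O[C:5]1=[N:2][O:6][C:1](O)([CH3:7])C1>>O[C@:5]1([CH3:7])C[C-:1](O)[O+:6]=[N:2]1`. The methyl carbon C7 sits on C1, a ring carbon that also carries a hydroxyl group and is joined to the ring oxygen O6. C1-C7 breaks and C7-C5 forms. C5 is the ring carbon drawn with a double bond to N2, and it bears the other hydroxyl group. C1 and C5 have no bond to each other; a ring methylene lies between them. In the product `[CH3:7][C@@:5]1(O)C[C-:1](O)[O+:6]=[N:2]1` a negative formal charge is drawn on C1 and a positive one on O6.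

The forecaster reasoned that the methyl group would have to bridge the gap between two carbons that are linked through the methylene. It thought that an alkyl group should be a poor migrator, with no lone pair or double bond of its own to assist. The forecaster judged that the charge-separated product should lie high above the reactant. An unassisted transfer toward such a product was expected to cost a very high barrier. The forecaster inferred that the transition state should resemble the product. The new bond was expected to be already fairly short, and the breaking bond was expected to be stretched beyond a normal single bond.

Now the geometry. The calculation gives C1-C7 measuring 1.52 Å at the reactant end of the path. At the saddle point it gives lengths of 2.03 Å for C7-C5 and 2.36 Å for C1-C7 at the transition state, with the reacting atoms in a ring of four. A word on terms: by bond order is meant the Wiberg bond order in the IAO basis, by charge the IAO charge, at B3LYP-D3(BJ)/def2-SVP. The calculation then gives a bond order of 0.49 for C7-C5 at the transition state and a bond order of 0.28 for C1-C7. Measured as progress, the two forming and breaking bonds have made 61% of their change in bond order on average. The migrating carbon carries a charge of -0.54 e on C7. As for the course of the path, along the path the bonds change in one stage.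

For the energies a convention is needed: energies are given in electronic energy at M06-2X/def2-TZVP//B3LYP-D3(BJ)/def2-SVP in the gas phase, unless something else is named, and a barrier is counted from the minimum at the reactant end of the path. The calculation gives a reaction energy of 45.3 kcal/mol in electronic energy between the minima at the two ends of the path at M06-2X/def2-TZVP//B3LYP-D3(BJ)/def2-SVP in the gas phase. For the climb to the saddle point it gives an 85.0 kcal/mol barrier in electronic energy above the minimum at the reactant end of the path at M06-2X/def2-TZVP//B3LYP-D3(BJ)/def2-SVP in the gas phase.

Now the guesses, item by item. On the energy, the blind forecast of 68.0 kcal/mol for the barrier in electronic energy above the minimum at the reactant end of the path at M06-2X/def2-TZVP//B3LYP-D3(BJ)/def2-SVP in the gas phase came out 17.0 kcal/mol too low. On the forming bond, the blind forecast of 2.05 Å for C7-C5 at the transition state came out 0.02 Å too long, which counts as a hit. On the breaking bond, the forecast of 2.35 Å for C1-C7 came out 0.01 Å too short, which counts as a hit. On the place of the saddle point along the path, the blind forecast that the transition state would be late holds: this is a late transition state.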